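Reading `C[C@@H:5]1[CH:7]=[C:3](C2CC2)[O:9]1>>C/[CH:5]=[CH:7]/[C:3](C1CC1)=[O:9]` from left to right, one bond has to break, O9-C5, and three further bonds change their order: O9-C3 rises to a double bond, C7-C5 rises to a double bond, and C3-C7 drops to a single bond. No bond forms between atoms that were unconnected in the reactant. The reactant `C[C@@H:5]1[CH:7]=[C:3](C2CC2)[O:9]1` holds a four-membered ring of one oxygen and three carbons. C5 carries the methyl group and is a stereocentre, C3 carries the cyclopropyl group, and C7 bears a single hydrogen. In the product the ring is gone, and the stereocentre at C5 with it. An open chain now runs from the methyl group through a trans double bond, C7-C5, to the carbonyl carbon C3, which keeps the cyclopropyl group. The step drawn here, read from left to right, is a four-electron ring opening of a 2H-oxete.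

Two questions are open. How high is the saddle point between these two structures? And how far does the quoted number depend on the kind of energy in which it is given? Answering either one requires a convention. Here, barriers are counted from the reactant at its lowest located minimum; unless something else is named they are given in electronic energy, in the gas phase, at ωB97M-V/def2-TZVP//B3LYP-D3(BJ)/def2-SVP. For the ring opening the calculation finds a 26.1 kcal/mol barrier in electronic energy above the reactant at its lowest located minimum at ωB97M-V/def2-TZVP//B3LYP-D3(BJ)/def2-SVP in the gas phase.

Bare electronic energy treats the nuclei as resting at the stationary point, and each further kind of energy adds terms to it. Zero-point energy is the vibrational energy that a molecule retains in its lowest vibrational state. Counting that term, the ring opening has a 24.2 kcal/mol barrier in electronic energy with zero-point energy above the reactant at its lowest located minimum at ωB97M-V/def2-TZVP//B3LYP-D3(BJ)/def2-SVP in the gas phase. Thermal terms come next, and for the enthalpy the calculation yields a 24.4 kcal/mol barrier in enthalpy above the reactant at its lowest located minimum at ωB97M-V/def2-TZVP//B3LYP-D3(BJ)/def2-SVP in the gas phase. Seen as a shift, going from electronic energy to enthalpy at B3LYP-D3(BJ)/def2-SVP in the gas phase lowers the barrier, counted from the reactant at its lowest located minimum, by 1.7 kcal/mol. The harmonic free energy gives a 23.5 kcal/mol barrier in free energy (harmonic, 1 atm) above the reactant at its lowest located minimum at ωB97M-V/def2-TZVP//B3LYP-D3(BJ)/def2-SVP in the gas phase. As a shift, going from electronic energy to free energy (harmonic, 1 atm) at B3LYP-D3(BJ)/def2-SVP in the gas phase lowers the barrier, counted from the reactant at its lowest located minimum, by 2.6 kcal/mol. With the low modes treated after Grimme, the free energy comes to a 23.8 kcal/mol barrier in free energy (low modes after Grimme, 1 atm) above the reactant at its lowest located minimum at ωB97M-V/def2-TZVP//B3LYP-D3(BJ)/def2-SVP in the gas phase. The corresponding shift is this: going from electronic energy to free energy (low modes after Grimme, 1 atm) at B3LYP-D3(BJ)/def2-SVP in the gas phase lowers the barrier, counted from the reactant at its lowest located minimum, by 2.3 kcal/mol.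

The standard state is the remaining choice. Changing it for the harmonic free energy gives a 23.5 kcal/mol barrier in free energy (harmonic, 1 M) above the reactant at its lowest located minimum at ωB97M-V/def2-TZVP//B3LYP-D3(BJ)/def2-SVP in the gas phase. With the low modes after Grimme, the same change gives a 23.8 kcal/mol barrier in free energy (low modes after Grimme, 1 M) above the reactant at its lowest located minimum at ωB97M-V/def2-TZVP//B3LYP-D3(BJ)/def2-SVP in the gas phase.

Where does the step lead? It ends at the open-chain ketone `C/C=C/C(=O)C1CC1`. The step has a reaction energy in electronic energy between the minima at the two ends of the path at B3LYP-D3(BJ)/def2-SVP in the gas phase that comes to -29.0 kcal/mol. It also has a reaction energy in electronic energy between the minima at the two ends of the path at ωB97M-V/def2-TZVP//B3LYP-D3(BJ)/def2-SVP in the gas phase that comes to -25.2 kcal/mol.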